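The drawing is where a sceptic starts: `CSc1ccc([N:1]=[N+:8]=[N-:3])cc1.C[C:9]#[CH:4]>>CSc1ccc(-[n:1]2[n:8][n:3][c:9](C)[cH:4]2)cc1`. What sits on the reacting atoms? N1 is the azide nitrogen that carries the benzene ring, and a methylthio group stands opposite the azide on that ring. N8 stands in the middle of the azide chain. N3 is the open end of that chain and carries no group. The alkyne has two different ends: C9 carries a methyl group and C4 carries a hydrogen. Which nitrogen meets which carbon? The product settles that as drawn: N1-C4 and N3-C9 are the new bonds, and the aryl nitrogen is joined to the carbon with the hydrogen. The product holds a five-membered ring of three nitrogens and two carbons.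

The step drawn here, read from left to right, is a 1,3-dipolar cycloaddition of an azide to an alkyne.

Nothing in the drawing gives an energy. What has to be known is how high the saddle point lies, and at which level that height is stated. The saddle point and the minima on both sides were optimised at B3LYP-D3(BJ)/def2-SVP, and each other level named here is a single point on those structures. How far does the barrier shift on going to M06-2X/6-31G(d)? What does M06-2X/def2-TZVP do to it, and what does ωB97X-D/def2-SVP do?

The level is B3LYP-D3(BJ)/def2-SVP in the gas phase, the energies are given in electronic energy and a barrier is counted from the separated molecules, unless something else is named.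

Take the shifts before the heights, one level at a time. Going from B3LYP-D3(BJ)/def2-SVP to M06-2X/6-31G(d)//B3LYP-D3(BJ)/def2-SVP, in electronic energy in the gas phase, raises the barrier, counted from the separated molecules, by 3.9 kcal/mol. The next level keeps that functional and changes the basis set. Going from B3LYP-D3(BJ)/def2-SVP to M06-2X/def2-TZVP//B3LYP-D3(BJ)/def2-SVP, in electronic energy in the gas phase, raises the barrier, counted from the separated molecules, by 8.3 kcal/mol. The third level changes the functional and returns to the basis set of the optimisation. Going from B3LYP-D3(BJ)/def2-SVP to ωB97X-D/def2-SVP//B3LYP-D3(BJ)/def2-SVP, in electronic energy in the gas phase, raises the barrier, counted from the separated molecules, by 4.3 kcal/mol.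

A shift is only a difference, and a careful reader still wants each height itself. The starting point is a barrier that comes to 15.2 kcal/mol in electronic energy above the separated molecules at B3LYP-D3(BJ)/def2-SVP in the gas phase. Next stands a barrier that comes to 19.1 kcal/mol in electronic energy above the separated molecules at M06-2X/6-31G(d)//B3LYP-D3(BJ)/def2-SVP in the gas phase. With the other basis set, the calculation has a barrier that comes to 23.5 kcal/mol in electronic energy above the separated molecules at M06-2X/def2-TZVP//B3LYP-D3(BJ)/def2-SVP in the gas phase. Last comes a barrier that comes to 19.5 kcal/mol in electronic energy above the separated molecules at ωB97X-D/def2-SVP//B3LYP-D3(BJ)/def2-SVP in the gas phase.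

One question remains: how much energy separates the two sides of the drawing, and what does that figure read at each of these levels? The series opens with a -70.4 kcal/mol reaction energy in electronic energy between the separate, relaxed molecules of the two sides at B3LYP-D3(BJ)/def2-SVP in the gas phase. Then comes a -76.0 kcal/mol reaction energy in electronic energy between the separate, relaxed molecules of the two sides at M06-2X/6-31G(d)//B3LYP-D3(BJ)/def2-SVP in the gas phase. The other basis set brings a -67.7 kcal/mol reaction energy in electronic energy between the separate, relaxed molecules of the two sides at M06-2X/def2-TZVP//B3LYP-D3(BJ)/def2-SVP in the gas phase. The series ends with a -77.1 kcal/mol reaction energy in electronic energy between the separate, relaxed molecules of the two sides at ωB97X-D/def2-SVP//B3LYP-D3(BJ)/def2-SVP in the gas phase.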